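Groups first, straight off the drawing. The chloroketene is `ClC=[C:3]=[O:2]`: a chlorine and a hydrogen sit on its unlabelled end carbon, right next to C3, and C3 carries that carbon and O2, with a double bond to each. The partner is `CC(C)[C:7](C)=[C:6]=O`, a ketene with two alkyl groups. Here C7 is the end carbon, bearing a methyl group and an isopropyl group, and it is double-bonded to C6, which holds an unlabelled carbonyl oxygen. That's the whole substituent list: one chlorine on one side, two alkyl groups on the other.

Now what happens at the atoms. Two bonds form and join the molecules: C7-C3 forms between the alkyl-bearing end carbon of one ketene and the central carbon of the other, and C6-O2 forms between the central carbon of the alkyl ketene and the oxygen of the chloroketene. C7-C6 drops to a single bond. C3-O2 drops to a single bond. Nothing breaks as drawn.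

The product is `CC(C)[C@:7]1(C)/[C:3](=C/Cl)[O:2][C:6]1=O`. It holds a four-membered ring. Going round from C7: C3, then O2, then C6, and back to C7. The methyl and isopropyl groups both stay on C7, now a ring carbon with four different groups on it, a stereocentre. C3 keeps one double bond, now to the carbon outside the ring, and the chlorine and hydrogen stay on that carbon. C6 keeps its carbonyl oxygen, and with O2 it makes up an ester link inside the ring.

As drawn, this reaction is a [2+2] cycloaddition of two ketenes to a 4-alkylidene beta-lactone (the diketene type); a card of that class is counted over 30 such reactions that we have computed ourselves, each with a path that joins its two ends; all of them pair ketene or a monosubstituted ketene with a disubstituted ketene, come from parent structures in which the group on the end carbon of one ketene and the second group, beside methyl, on the end carbon of the other are varied, and have 11 to 14 non-hydrogen atoms in all. The level is ωB97M-V/def2-TZVP//B3LYP-D3(BJ)/def2-SVP in the gas phase, the energies are electronic, and a barrier counts from the separated molecules. From 10.9 kcal/mol to 21.1 kcal/mol run the middle eight tenths of the card's barriers; the median of all is 16.6 kcal/mol. How far such an estimate carries, the members show: left out in turn and given the median of the others, they are missed by 3.7 kcal/mol on the mean; for 33% of them the estimate lies within two kcal/mol. This reaction's own estimate, made without it, is 16.7 kcal/mol. Calculated, the barrier is 10.0 kcal/mol. Among the card's barriers this one lies under the lower end of the span that holds eight of ten. The estimate came out 6.7 kcal/mol too high, a miss larger than the card's mean error of 3.7 kcal/mol. At the saddle point, for C7-C3 the card's middle eight tenths run from 1.65 Å to 2.11 Å, the card's estimate is 1.91 Å, the calculated length 1.66 Å; for C6-O2 the card's middle eight tenths run from 2.09 Å to 2.48 Å, the card's estimate is 2.35 Å, the calculated length 2.43 Å. Judged by how far the bond changes have come, the transition state is central.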